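`COC(=O)C[C:8]#[N+:9][S-:1].c1cc([C:4]#[CH:2])ccn1`

As drawn, both reactions join the same alkyne, `[CH:2]#[C:4]c1ccncc1`, to a dipole with a sulfur end, S1, and a carbon end, C8, linked through N9. The one difference is the group on C8, and C8 is itself a reacting atom: C8-C2 forms and S1-C4 forms, as in `COC(=O)C[C:8]#[N+:9][S-:1].c1cc([C:4]#[CH:2])ccn1>>COC(=O)C[c:8]1[n:9][s:1][c:4](-c2ccncc2)[cH:2]1`. The product of each member has a five-membered ring. In the (methoxycarbonyl)methyl member, a methylene stands between C8 and the ester group. In the propyl member, a saturated chain of three carbons takes its place. The pyridine ring is bonded to C4 in both.

The forecaster reasoned that electrons would run from the filled orbital of the dipole into the empty orbital of the alkyne. It expected the ester group to pull electron density from the dipole through the methylene. The forecaster thought that this should slow the reaction a little. Propyl was thought to leave the dipole slightly richer. The forecaster expected the propyl member to react with a marginally lower barrier. The forecaster reasoned that the ester would be unconjugated with the dipole, so the difference would be small. The forecaster concluded that the two barriers would be about the same.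

Unless something else is named, an energy here is an electronic energy at ωB97M-V/def2-TZVP on geometries from B3LYP-D3(BJ)/def2-SVP in the gas phase, and a barrier is counted from the separated molecules. The blind forecast that the two barriers would come out about the same does not hold: the barrier in electronic energy above the separated molecules at ωB97M-V/def2-TZVP//B3LYP-D3(BJ)/def2-SVP in the gas phase for the propyl member, 10.9 kcal/mol, is higher than that for the (methoxycarbonyl)methyl member, 9.6 kcal/mol. In the calculation, the barrier in electronic energy above the separated molecules at ωB97M-V/def2-TZVP//B3LYP-D3(BJ)/def2-SVP in the gas phase of the propyl member lies 1.3 kcal/mol above that of the (methoxycarbonyl)methyl member. As to the size of this gap, the blind forecast of 0.5 kcal/mol for the gap between the two barriers in electronic energy above the separated molecules at ωB97M-V/def2-TZVP//B3LYP-D3(BJ)/def2-SVP in the gas phase came out 0.8 kcal/mol too small.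

The transition states are then read at the forming bonds C8-C2 and S1-C4 and at the atoms they join. The bond orders are of Wiberg's kind, in the IAO basis and the charges are IAO charges, at B3LYP-D3(BJ)/def2-SVP. The transition state is early in both members. The two members are about the same in the mean share of their change in bond order that the two forming bonds have made, the charge on C8, the charge on S1, the charge on C2, the charge on C4 and the synchronicity, all at the transition state.

Where the step ends, the reaction energy in electronic energy between the separate, relaxed molecules of the two sides at ωB97M-V/def2-TZVP//B3LYP-D3(BJ)/def2-SVP in the gas phase for the propyl member, -85.0 kcal/mol, is higher than that for the (methoxycarbonyl)methyl member, -89.5 kcal/mol. Turning to the method that supplied the geometries, the barrier in electronic energy above the separated molecules at B3LYP-D3(BJ)/def2-SVP in the gas phase for the propyl member, 5.3 kcal/mol, is higher than that for the (methoxycarbonyl)methyl member, 3.7 kcal/mol.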